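Begin at the reactant end of the path, before any bond has started to change. There I have two molecules and nothing joined yet: the nitrone `C=CC[N+:6](=[CH2:3])[O-:1]` and the alkyne `C[C:8]#[C:2]CO`. The whole change, with the reacting atoms labelled, is `C=CC[N+:6](=[CH2:3])[O-:1].C[C:8]#[C:2]CO>>C=CC[N:6]1[CH2:3][C:2](CO)=[C:8](C)[O:1]1`. The step drawn here, read from left to right, is a 1,3-dipolar cycloaddition of a nitrone to an alkyne.

I go through the nitrone atom by atom, as I do with any starting material. Its reacting part is three atoms in a row: C3, N6 and O1. C3 is a bare methylene end, with two hydrogens and no other group, and it is double-bonded to N6. N6 carries the positive charge and an allyl group. O1 carries the negative charge and is bonded to N6 alone. One methylene carbon links N6 to the carbon-carbon double bond of the allyl group, and that double bond is drawn unchanged in the product.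

The alkyne has its triple bond between C2 and C8. Both of these carbons are substituted, so neither has a hydrogen. C8 bears a methyl group. C2 bears a hydroxymethyl group, so the hydroxyl oxygen stands one carbon away from C2.

Now the connections. Two bonds form. C3-C2 joins the methylene end to the carbon with the hydroxymethyl group, and O1-C8 joins the oxygen to the carbon with the methyl group. No bond breaks. C3-N6 drops to a single bond. C2-C8 drops to a double bond. N6 and O1 are joined by a single bond in both drawings, and both formal charges are gone in the product, where N6 holds three single bonds: to the allyl group, to C3 and to O1.

At the saddle point the reacting atoms form a ring of five atoms.

The product holds a five-membered ring that runs N6, C3, C2, C8, O1 and back to N6. Its one double bond lies between C2 and C8, with the hydroxymethyl group on C2 and the methyl group on C8. The methylene carbon C3 stands between N6 and C2, and O1 stands between N6 and C8.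

Energies are electronic, at B3LYP-D3(BJ)/def2-SVP in the gas phase, counted from the complex of the two partners; how far a bond has come means the share made of its change in Wiberg bond order between the path's two ends. This step's barrier is 19.1 kcal/mol and its reaction energy -39.6 kcal/mol. The saddle point in numbers: C3-C2 2.18 Å (bond order 0.34) and O1-C8 2.17 Å (bond order 0.28). At the saddle point the two forming bonds have come 30% of their way on the mean; its class, 223 steps computed alike, has a median of 31%, with eight of ten from 28% to 33%: this step lies inside that span. Of these steps the half with a reaction energy of -43.3 kcal/mol or under has its saddle points at a median of 29%, the other half at 32%: in this class the bonds have come less far at the saddle points of the more downhill steps; this step is of the less downhill half. Three classes computed alike, in the order of their median reaction energies, each with that median and with the median of how far the bonds have come at its saddle points: this step's own class, 223 steps: -43.3 kcal/mol, 31%; 120 steps of the kind a propargyl Claisen-type [3,3]-sigmatropic rearrangement to an allene: -24.9 kcal/mol, 38%; 333 steps of the kind a cheletropic loss of carbon monoxide from a cyclic ketone to a diene: +28.4 kcal/mol, 58%.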